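When `C=C/C=C/OC` meets `CC(=S)C1CC1`, which end of the diene takes the sulfur?

Reading the two molecules with labels helps: `CO/[CH:8]=[CH:6]/[CH:3]=[CH2:7]` and `C[C:2](C1CC1)=[S:4]`. The diene runs C8, C6, C3, C7. C8 carries the methoxy group and C7 is a methylene end. In the other molecule the carbon-sulfur double bond is C2-S4, and C2 carries a methyl group and a cyclopropyl ring.

On every path C3-C6 rises to a double bond, C7-C3 and C6-C8 drop to single bonds, and C2-S4 drops to a single bond. Every product has a ring of six atoms holding one sulfur. At each transition state the reacting atoms also form a ring of six atoms. What differs is the pair of new bonds.

One way of closing is `CO/[CH:8]=[CH:6]/[CH:3]=[CH2:7].C[C:2](C1CC1)=[S:4]>>CO[C@@H:8]1[CH:6]=[CH:3][CH2:7][C@@:2](C)(C2CC2)[S:4]1`. There C7-C2 and C8-S4 are the new bonds, and S4 ends up joined to both C8 and C2, as in `CO[C@@H]1C=CC[C@@](C)(C2CC2)S1`. Two paths go this way, the exo sulfur at more-substituted end path and the endo sulfur at more-substituted end path. The other way of closing is `CO/[CH:8]=[CH:6]/[CH:3]=[CH2:7].C[C:2](C1CC1)=[S:4]>>CO[C@H:8]1[CH:6]=[CH:3][CH2:7][S:4][C@@:2]1(C)C1CC1`. There C8-C2 and C7-S4 are the new bonds, S4 ends up between C7 and C2, and the carbons bearing the methoxy group and the cyclopropyl ring are neighbours, as in `CO[C@H]1C=CCS[C@@]1(C)C1CC1`. Again two paths go this way, the endo sulfur at less-substituted end path and the exo sulfur at less-substituted end path. Endo and exo refer to the cyclopropyl group, and the two products of each pair are stereoisomers.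

That leaves four names and two sets of new bonds. Open questions: how far have the new bonds come at each saddle point? How high is each barrier? Does the placing of sulfur or the endo and exo label separate the barriers? What goes along with the barrier?

By bond order is meant the Wiberg bond order in the IAO basis, at B3LYP-D3(BJ)/def2-SVP.

Start with sulfur on C8. The exo structure has 2.17 Å for C7-C2 and 2.67 Å for C8-S4 at the transition state of the exo sulfur at more-substituted end path. There, the two forming bonds have made 33% of their change in bond order on average. The same saddle point carries a synchronicity of 0.77 at the transition state of the exo sulfur at more-substituted end path.

Now its endo counterpart. The optimised structure has 2.17 Å for C7-C2 and 2.68 Å for C8-S4 at the transition state of the endo sulfur at more-substituted end path. Here, the two forming bonds have made 32% of their change in bond order on average. This saddle point carries a synchronicity of 0.76 at the transition state of the endo sulfur at more-substituted end path.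

Over to sulfur on C7, endo name to begin with. The calculation finds 2.34 Å for C8-C2 and 2.28 Å for C7-S4 at the transition state of the endo sulfur at less-substituted end path. In this structure, the two forming bonds have made 41% of their change in bond order on average. It carries a synchronicity of 0.81 at the transition state of the endo sulfur at less-substituted end path.

Last, the exo name on this side. Its saddle point has 2.37 Å for C8-C2 and 2.26 Å for C7-S4 at the transition state of the exo sulfur at less-substituted end path. For this one, the two forming bonds have made 41% of their change in bond order on average. It comes with a synchronicity of 0.77 at the transition state of the exo sulfur at less-substituted end path.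

Now the heights. Here the level is ωB97M-V/def2-TZVP//B3LYP-D3(BJ)/def2-SVP in the gas phase, energies are told in electronic energy and a barrier is measured from the separated molecules, save where something else is named. Set side by side, in rising order of the barrier in electronic energy above the separated molecules at ωB97M-V/def2-TZVP//B3LYP-D3(BJ)/def2-SVP in the gas phase: the exo sulfur at more-substituted end path, 13.5 kcal/mol, and the endo sulfur at more-substituted end path, 13.7 kcal/mol, about the same; the exo sulfur at less-substituted end path, 15.9 kcal/mol, and the endo sulfur at less-substituted end path, 16.1 kcal/mol, about the same.

Take the pair with sulfur on C8: the barrier in electronic energy above the separated molecules at ωB97M-V/def2-TZVP//B3LYP-D3(BJ)/def2-SVP in the gas phase of the endo sulfur at more-substituted end path and that of the exo sulfur at more-substituted end path lie 0.2 kcal/mol apart, which counts as about the same. The exo sulfur at more-substituted end path and the endo sulfur at more-substituted end path lie too close to name a winner. Across the fork, the barrier in electronic energy above the separated molecules at ωB97M-V/def2-TZVP//B3LYP-D3(BJ)/def2-SVP in the gas phase of the exo sulfur at less-substituted end path lies 2.4 kcal/mol above that of the exo sulfur at more-substituted end path. Likewise, the barrier in electronic energy above the separated molecules at ωB97M-V/def2-TZVP//B3LYP-D3(BJ)/def2-SVP in the gas phase of the endo sulfur at less-substituted end path lies 2.6 kcal/mol above that of the exo sulfur at more-substituted end path.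

Which of the two new bonds has come further at each saddle point? With sulfur on C8, at the transition state of the exo sulfur at more-substituted end path, C7-C2 is further along than C8-S4. For the endo name on that side, at the transition state of the endo sulfur at more-substituted end path, C8-S4 is less advanced than C7-C2. With sulfur on C7, at the transition state of the exo sulfur at less-substituted end path, C7-S4 is further along than C8-C2.

Where on its path does each saddle point stand? The transition state of the exo sulfur at more-substituted end path is early, and the transition state of the endo sulfur at more-substituted end path is early. On the other side of the fork, the transition state of the endo sulfur at less-substituted end path is central, and the transition state of the exo sulfur at less-substituted end path is central.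

Does the share of change in bond order made by the forming bonds go along with the barrier?

Among the four paths, in every pair that differs in both, the lower barrier in electronic energy above the separated molecules at ωB97M-V/def2-TZVP//B3LYP-D3(BJ)/def2-SVP in the gas phase goes with the smaller mean share of their change in bond order that the two forming bonds have made at the transition state.

Now the reaction energies. Set side by side, in rising order of the reaction energy in electronic energy between the separate, relaxed molecules of the two sides at ωB97M-V/def2-TZVP//B3LYP-D3(BJ)/def2-SVP in the gas phase: the endo sulfur at more-substituted end path, -32.3 kcal/mol, and the exo sulfur at more-substituted end path, -32.1 kcal/mol, about the same; the exo sulfur at less-substituted end path, -30.8 kcal/mol; the endo sulfur at less-substituted end path, -29.6 kcal/mol.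

Does the reaction energy go along with the barrier here?

Among the four paths, in every pair that differs in both, the lower barrier in electronic energy above the separated molecules at ωB97M-V/def2-TZVP//B3LYP-D3(BJ)/def2-SVP in the gas phase goes with the lower reaction energy between the separate, relaxed molecules of the two sides.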